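The reactant as drawn is an allyl cyanate: a trimethylsilyl group on one end of a trans alkene, a methylene on the other end, and that methylene bonded to the oxygen of a cyanate group.

`C[Si](C)(C)/[CH:4]=[CH:6]/[CH2:1][O:9][C:2]#[N:8]>>C[Si](C)(C)[C@H:4]([CH:6]=[CH2:1])[N:8]=[C:2]=[O:9]`

The product is an allylic isocyanate with a terminal vinyl group. N8-C4 forms and O9-C1 breaks, and the reacting atoms make a ring of six atoms at the transition state.

Atom by atom, the IAO charge, at B3LYP-D3(BJ)/def2-SVP, in e at the reactant end of the path, then at the transition state, then at the product end: N8 -0.32, -0.42, -0.30; C2 0.30, 0.36, 0.47; O9 -0.29, -0.38, -0.38; C1 -0.04, -0.10, -0.30; C6 -0.15, -0.16, -0.12; C4 -0.38, -0.27, -0.25.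

C4 is the alkene carbon that carries the trimethylsilyl group, and in the product it is bonded to the nitrogen of the isocyanate group. In the calculation, among the labelled atoms C4 has become more positive by 0.11 e on the way to the transition state, more than any other.

Once more in the order reactant end of the path, transition state, product end, the bonds that change have these Wiberg orders (IAO basis, at B3LYP-D3(BJ)/def2-SVP): N8-C4 0.00, 0.16, 0.97; O9-C1 0.84, 0.35, 0.00; C2-O9 1.18, 1.51, 1.84; C1-C6 1.04, 1.40, 1.95; N8-C2 2.75, 2.39, 2.01; C6-C4 1.92, 1.57, 1.02.

O9-C1 joins the cyanate oxygen to the allylic methylene, and N8-C4 joins the nitrogen end of the cyano group to the silyl-bearing carbon. As for these two bonds, at the transition state O9-C1, which breaks, has gone through 59% of its change in bond order, the most among the bonds that form or break, and N8-C4, which forms, through 16%, the least.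

The synchronicity at the transition state is 0.43: it is counted only over the bonds that form or break (N8-C4 and O9-C1), not over those that only change their order, and 1 would mean that all of them have gone through the same share of their change in bond order.

In the mode that belongs to the single imaginary frequency of 261i cm-1 at the transition state, O9-C1 has the largest share of the stretching of the two forming and breaking bonds: 65%.

Two of the changing bonds end at C4, the alkene bond C6-C4 and the new bond N8-C4. The Wiberg orders of an atom's own changing bonds, summed at the reactant end of the path, then at the transition state, then at the product end: C4 (N8-C4 and C6-C4): 1.92, 1.73, 1.99, with its lowest value at the transition state.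

For the passage of the cyanate group from the methylene end of the allyl unit to the silyl end, the computed result is a 16.9 kcal/mol barrier in electronic energy above the reactant at its lowest located minimum at ωB97M-V/def2-TZVP//B3LYP-D3(BJ)/def2-SVP in the gas phase.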